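`Cc1cn2c(cn[c:8]([NH:6][C:3]([c:4]3ccc(N4CCNCC4)c[cH:2]3)=[O:7])[cH:1]2)n1`

The part that moves is the C3-N6 bond, the link between the carbonyl carbon C3 and the amide nitrogen N6 in this molecule: `Cc1cn2c(cn[c:8]([NH:6][C:3]([c:4]3ccc(N4CCNCC4)c[cH:2]3)=[O:7])[cH:1]2)n1`. What happens here is a turn about the bond from carbon to nitrogen in an N-aryl amide.

Start with what hangs on that bond. C3 carries O7 and, through C4, a benzene ring. Opposite C4 on that ring sits a piperazine, a saturated six-membered ring with two nitrogens, joined through one of them. N6 carries H6 and C8. C8 belongs to the six-membered half of a fused bicycle, with a ring nitrogen on one side and C1 on the other, and the five-membered half of that bicycle bears a methyl group. C2 lies on the benzene ring next to C4. The piperazine and the methyl group sit at the far ends of the molecule, away from the moving bond. The two aromatic rings flanking the amide are the groups to watch. A neural network potential named OrbMol v2 provided the energies and geometries.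

The drawing leaves several things open. Which group faces O7 at each end of the motion? How far does C3-N6 stretch at the top, and does N6 leave its plane there? Do the two aromatic rings stay in line with the amide as it turns? What does the turn cost, and where does it end?

Take the amide first. C8 and H6 trade places: C8 is on the side of O7 in the first minimum, H6 in the second minimum. In the first minimum the dihedral angle O7-C3-N6-H6 is about 175°, at the transition state 69°, in the second minimum about 10°. The torsion O7-C3-N6-C8 passes from about 0° in the first minimum to -61° at the transition state and to about -155° in the second minimum. At the transition state C8 and H6 straddle the carbonyl plane and lean toward O7.

Now the hinge itself. At the saddle point C3-N6 is 1.45 Å; it is 1.37 Å in the first minimum and 1.38 Å in the second minimum. The angle sum at N6 goes from 360° in the first minimum to about 340° at the transition state and to 358° in the second minimum.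

Then the rings, starting with the bicycle on its C8-N6 link. The departure from flat about C8-N6 moves from about 0° through about 30° in the transition structure to about 20°. The benzene ring hangs on its own bond to the carbonyl. C3-C4 turns as well on the way. The departure from flat about C3-C4 moves from about 15° through about 5° at the saddle to about 35°.

Last come the energies. Energies are gas-phase electronic energy, counted from the first minimum. The turn costs a climb of 14.6 kcal/mol to the saddle point. The path was followed from a single initial conformer. The step ends 5.6 kcal/mol above its start. Just one of the two paths over the top was computed. The second minimum looks back on 9.0 kcal/mol for the reverse step. The potential was trained to match ωB97M-V with def2-TZVPD.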